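In `CO[C:1](=[CH2:8])[CH2:6][N:3]=[N+:5]=[N-:4]>>CO[C:1]([CH2:8][N:4]=[N+:5]=[N-:3])=[CH2:6]`, the bond N4-C8 has to form and the bond N3-C6 has to break. On the left of the arrow the azide chain hangs from the methylene carbon C6 through N3; on the right it hangs from the methylene carbon C8 through N4, and N5 is bonded to both N3 and N4 on each side. The carbon C1 keeps its methoxy group throughout. The carbon frame changes as well: C1-C8 drops to a single bond and C6-C1 rises to a double bond. The step drawn here, read from left to right, is a [3,3]-sigmatropic shift of an allylic azide (Winstein rearrangement). The molecules on the two sides of this step are the same, though atoms have changed places: the step is degenerate.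

The saddle point of this step and the minima on both sides were optimised at B3LYP-D3(BJ)/def2-SVP, and every other level in this discussion is a single point on those geometries. Three questions are open. How high does the saddle point stand above the reactant at the level of the optimisation itself? What do the two other levels give for the same structures? And how far does each of them lie from the value at the geometry's own level?

The setting, unless another is named: electronic energy, B3LYP-D3(BJ)/def2-SVP, the gas phase, with a barrier measured from the reactant at its lowest located minimum. For this saddle point the calculation gives a 29.0 kcal/mol barrier above the reactant at its lowest located minimum, in electronic energy at B3LYP-D3(BJ)/def2-SVP in the gas phase. The same structures yield a 25.1 kcal/mol barrier above the reactant at its lowest located minimum, in electronic energy at B3LYP-D3(BJ)/6-31G(d)//B3LYP-D3(BJ)/def2-SVP in the gas phase. The remaining level returns a 32.0 kcal/mol barrier above the reactant at its lowest located minimum, in electronic energy at ωB97X-D/6-311+G(d,p)//B3LYP-D3(BJ)/def2-SVP in the gas phase.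

Now the two ends of the path. The geometry's own level has a 0.0 kcal/mol reaction energy between the reactant and the product, each at its lowest located minimum, in electronic energy at B3LYP-D3(BJ)/def2-SVP in the gas phase. The first single-point level has a 0.0 kcal/mol reaction energy between the reactant and the product, each at its lowest located minimum, in electronic energy at B3LYP-D3(BJ)/6-31G(d)//B3LYP-D3(BJ)/def2-SVP in the gas phase. The remaining level has a 0.0 kcal/mol reaction energy between the reactant and the product, each at its lowest located minimum, in electronic energy at ωB97X-D/6-311+G(d,p)//B3LYP-D3(BJ)/def2-SVP in the gas phase.

What remains is the distance of each single-point barrier from the geometry's own level, in the same order of levels. Set against B3LYP-D3(BJ)/def2-SVP, B3LYP-D3(BJ)/6-31G(d)//B3LYP-D3(BJ)/def2-SVP lowers the barrier, counted from the reactant at its lowest located minimum, by 3.9 kcal/mol; both barriers are in electronic energy in the gas phase. For the remaining level, set against B3LYP-D3(BJ)/def2-SVP, ωB97X-D/6-311+G(d,p)//B3LYP-D3(BJ)/def2-SVP raises the barrier, counted from the reactant at its lowest located minimum, by 3.0 kcal/mol; both barriers are in electronic energy in the gas phase.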